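`CCC[C:6]1=[CH:3][C:2](C)(C)[S:9][CH:4]=[CH:5]1>>CCC/[C:6]([CH:3]=[C:2](C)C)=[CH:5]/[CH:4]=[S:9]`

`C[C:2]1(C)[CH:3]=[C:6](c2cc(F)cc(F)c2)[CH:5]=[CH:4][S:9]1>>C[C:2](C)=[CH:3]/[C:6](c1cc(F)cc(F)c1)=[CH:5]\[CH:4]=[S:9]`

The pair shown is made of two reactions of a single class: from left to right as drawn, a six-electron ring opening of a 2H-thiopyran, in which the bond from sulfur to the saturated ring carbon breaks, to an open-chain thiocarbonyl compound with a cis middle double bond each time.

One thing separates the two drawings: the group on C6, a propyl chain in the propyl member and a 3,5-difluorophenyl ring in the 3,5-difluorophenyl member. On the left-hand side of each reaction stands a closed six-membered ring of five carbons and one sulfur. Reading round it, S9 is bonded to C2, which carries two methyl groups; then come C3, C6, C5 and C4, and C4 is bonded back to S9. On the right-hand side of each reaction stands an open chain, with sulfur doubly bonded at one end and the two methyl groups on C2 at the other. The changes are the same in both members. S9-C2 breaks, and that opens the ring. S9-C4 rises to a double bond, C2-C3 rises to a double bond, and C6-C5 rises to a double bond. C3-C6 drops to a single bond, and C5-C4 drops to a single bond. The changed group sits on C6 on each side, as a ring substituent on the left and a chain substituent on the right. C6 is the atom shared by C3-C6 and C6-C5, two of the bonds that change. The group is on neither end of the bond that breaks: C3 lies between C6 and C2, and C5 and C4 lie between C6 and S9.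

The four reaction energies are electronic energies, computed at B3LYP-D3(BJ)/def2-SVP; the four numbers rest on the structures optimised in the gas phase; lower means further towards the negative; at 1.0 kcal/mol or less apart, two reaction energies are too close to call; both reaction energies are defined alike: the difference between the reactant and the product, each at its lowest located minimum, with the left-hand side subtracted. The propyl member's reaction energy in the gas phase amounts to 14.4 kcal/mol, the 3,5-difluorophenyl member's to 13.2 kcal/mol, so that the 3,5-difluorophenyl member lies 1.2 kcal/mol lower. The propyl member has a reaction energy of 12.3 kcal/mol in a conductor-like polarizable continuum model of acetonitrile, the 3,5-difluorophenyl member one of 11.7 kcal/mol; with a difference of 0.6 kcal/mol no lower member is named. The difference, the 3,5-difluorophenyl member's reaction energy less the propyl member's, is what a formal exchange would cost or give: the 3,5-difluorophenyl member's reaction forwards together with the propyl member's backwards. The propyl member's reaction energy shifts by -2.1 kcal/mol between the gas phase and the conductor-like model of acetonitrile; the 3,5-difluorophenyl member's shifts by -1.5 kcal/mol; the difference was -1.2 kcal/mol and becomes -0.6 kcal/mol: a change of 0.6 kcal/mol. Within the class (222 counted pairs from 205 reactions), by size, reaction energies shift by 1.5 kcal/mol in the median and differences change by 0.6 kcal/mol; eight in ten differences change by no more than 1.3 kcal/mol; a lower member can be named in the gas phase in 181 pairs: in the conductor-like model of acetonitrile the same member is lower in 173, the other in none, and the call is too close in 8; this pair is part of that count. If a further pair from the class is to be judged, take the difference as it stands in the gas phase and use that value in the conductor-like model of acetonitrile: eight pairs out of ten stay within 1.3 kcal/mol; the ranking is kept in 173 of 181 ranked pairs; one reaction energy alone shifts by 1.5 kcal/mol in the median, at least double the 0.6 kcal/mol of a difference; what is measured is the change of medium, not the error of the continuum model. In this pair the difference changes by 0.6 kcal/mol, within the rule's 1.3 kcal/mol; and a ranking is possible in the gas phase (the 3,5-difluorophenyl member lower) but not in the conductor-like model of acetonitrile.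

How often such an estimate holds was counted on some computed cases of the class; for further cases it may hold less often.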